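Put yourself where the forecaster stood. It could see the structures, the bonds that change, the level and the medium; it could see no energy, no length and no bond order from the calculation. Here is what it saw: `c1c(cc2c(c1)[nH]c(C(Nc1cccc(c1)-c1nc(no1)[C@@:6](OC)([NH2+:2]CCC)[O-:4])=O)c2)F.[nH:10]1[c:9](cccc1)=[O:11]>>c1ccc(cc1-c1nc(no1)[C@:6]([OH:4])([NH:2]CCC)OC)NC(=O)c1cc2c(ccc(F)c2)[nH]1.[n:10]1cccc[c:9]1[OH:11]`. What happens here is a proton relay through 2-pyridone which converts a zwitterionic tetrahedral adduct into the neutral form.

Read the labels with me. C6 carries N2, O4, a methoxy group and a five-membered ring with two nitrogens and one oxygen in it. N2 has a formal plus charge and holds H2, and O4 has a formal minus charge. On the pyridone, N10 holds H10 and its neighbour C9 carries O11. Which bonds have to change? O4-H10 and H2-O11 form, while N2-H2 and N10-H10 break. You can see that the pyridone gives H10 to O4 and receives the former H2 on O11.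

What can you reason from that alone? The forecaster reasoned that charge separation across a single carbon would be very costly in the gas phase. It reasoned that O4 should remain a strong base, and that the ammonium proton should remain quite acidic. The forecaster expected the motion to be slight and mostly of light atoms. It pictured the reactants in a shallow basin, and it inferred the height of the barrier from that.

And the lengths at the transition state? The forecaster argued that the transfer of H10 to the strongly basic O4 should come first. It reasoned that the increasingly basic O11 should then pull H2. It pictured N10-H10 stretched as a result, and it expected H2 to stay nearer N2 than O11.

Now to the calculation. The source of the geometries and energies is a neural network potential, OrbMol v2. Gas-phase electronic energy is meant, measured from the minimum on the reactant side; in that minimum the molecules lie together as one complex.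

How large is the barrier, then? The step comes out with a 4.4 kcal/mol barrier, and the blind forecast of 2.5 kcal/mol for the barrier was 1.9 kcal/mol too low. Across the whole step the computation finds a reaction energy of -6.1 kcal/mol, from one end of the path to the other, the products lying together as one complex. The start is one located arrangement of the partners, in one conformer, which need not be the lowest.

What does the saddle point look like? GFN2-xTB yielded the Wiberg bond orders. Begin with the hydrogen that the pyridone gives away. The reactant side has N10-H10 of length 1.05 Å at the start of the path. The saddle point has N10-H10 at 1.33 Å in the transition structure, and the forecast of 1.30 Å for N10-H10 proved 0.03 Å too short. On the side of the adduct, the optimised structure shows O4-H10 at 1.17 Å in the transition structure, and the product has O4-H10 at 0.99 Å in the path's last minimum. In bond orders you read N10-H10 with a bond order of 0.38 at the transition state and O4-H10 with a bond order of 0.49.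

Now turn to H2. The reactant side has an N2-H2 separation of 1.05 Å in the path's first minimum, and the saddle point has N2-H2 of length 1.14 Å at the saddle. Set the two departing hydrogens side by side: N2-H2 in the transition state, 1.14 Å, is shorter than N10-H10, 1.33 Å. For H2 the optimised structure carries N2-H2 with a bond order of 0.63 at the saddle point and H2-O11 with a bond order of 0.25. Between heavy atoms you find C6-O4 with a bond order of 1.12, C6-N2 with a bond order of 0.82 and O11-C9 with a bond order of 1.38.

What remains is the contact that H2 makes with the pyridone oxygen. The product has H2-O11 measuring 1.00 Å at the product end of the path. The saddle point shows an H2-O11 separation of 1.40 Å at the saddle point, and the forecast of 1.40 Å for H2-O11 was right to the printed digit. The potential imitates ωB97M-V/def2-TZVPD. To agree with DFT on steps of this kind, the energy of the saddle point was lowered by three tenths of a kcal/mol. Zero-point energy is missing from the electronic energies, and a hydrogen moves in this step.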